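I begin at the reactant end of the path, where every bond is still as drawn. Here is the whole step: `FC[C:8](CF)=[O+:1][O-:6].Fc1ccccc1C[OH:7]>>FC[C:8](CF)([O:1][OH:6])[O:7]Cc1ccccc1F`. As drawn, from left to right, this step is an addition of the O-H bond of a single water or alcohol molecule across a carbonyl oxide, computed in the gas phase.

I read the left partner. `FC[C:8](CF)=[O+:1][O-:6]` has a central carbon, C8, with two fluoromethyl groups. C8 is double-bonded to O1. O1 bears a positive charge and is bonded to O6, which bears a negative charge. Now the right partner. `Fc1ccccc1C[OH:7]` is an alcohol: O7 holds H7 and a methylene carbon. That methylene sits on a benzene ring, with one fluorine on the neighbouring ring carbon.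

Next I read across the arrow. In `FC[C:8](CF)([O:1][OH:6])[O:7]Cc1ccccc1F`, C8 has four single bonds: to O1, to O7 and to the two fluoromethyl groups. O1 is bonded to O6, and O6 holds the former H7. Neither oxygen carries a formal charge there. So C8-O7 forms, O6-H7 forms, and O7-H7 breaks. Two bonds form and one breaks. C8-O1 drops to a single bond. H7 moves from O7 to O6 in the same step.

Three things are open to me: the height of the climb, its place on the path, and the timing of the bonds. I fix my terms now. Unless something else is named, an energy here is an electronic energy at B3LYP-D3(BJ)/def2-SVP in the gas phase and a barrier is counted from the complex of the two partners. The charges are IAO charges and the bond orders are of Wiberg's kind, in the IAO basis.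

The atoms to watch are C8, O7, O6 and H7. 2% into the stretch of the path in which the bonds change, the electronic energy at B3LYP-D3(BJ)/def2-SVP in the gas phase stands at 7.6 kcal/mol above the complex of the two partners; C8-O7 is 2.30 Å long (bond order 0.12), O6-H7 is 1.70 Å long (0.15), O7-H7 is 1.00 Å long (0.73).

Where does the transition state lie? The transition state comes at 32% of the stretch of the path in which the bonds change.

How high is the saddle point as H7 passes from O7 to O6? The calculation gives a 10.1 kcal/mol barrier above the complex of the two partners, in electronic energy at B3LYP-D3(BJ)/def2-SVP in the gas phase. Beside it stands a 10.6 kcal/mol barrier above the complex of the two partners, in electronic energy at ωB97M-V/def2-TZVP//B3LYP-D3(BJ)/def2-SVP in the gas phase.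

How far have the three bonds moved at that saddle point? At the transition state the three forming and breaking bonds stand, on average, at 27% of their change in bond order; under 40% counts as early and over 60% as late, so it is early; the per cent of the stretch measures something else, the place on the way.

Which has come further there, O6-H7 or O7-H7? At the transition state, O6-H7 and O7-H7 are about equally far along.

Do O6-H7 and O7-H7 change together or one after the other along the whole path? Along the path O6-H7 and O7-H7 change together. Along the path the bonds change in one stage.

Where does each of the three bonds reach its midpoint? C8-O7 is half changed at 42% of the stretch of the path in which the bonds change; O6-H7 is half changed at 40% of that stretch; O7-H7 is half changed at 41% of that stretch.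

I read C8-O7, O6-H7 and O7-H7 once more. 98% into the stretch of the path in which the bonds change, the electronic energy at B3LYP-D3(BJ)/def2-SVP in the gas phase stands at 22.9 kcal/mol below the complex of the two partners; C8-O7 is 1.43 Å long (bond order 0.93), O6-H7 is 0.98 Å long (0.80), O7-H7 is 1.85 Å long (0.06). The point at 98% of that stretch is not the path's end: its energy stands 5.6 kcal/mol above the minimum at the product end of the path. In the calculation the step has a -28.5 kcal/mol reaction energy between the minima at the two ends of the path, in electronic energy at B3LYP-D3(BJ)/def2-SVP in the gas phase.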